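How do I read the barrier of this step, starting from nothing but its two molecules?

Begin with the groups on the reacting atoms in `C[C:2]#[N+:8][CH2-:4].COC(OC)/[CH:3]=[CH:6]/C>>COC(OC)[C@@H:3]1[CH2:4][N:8]=[C:2](C)[C@H:6]1C`. As drawn, from left to right, this step is a 1,3-dipolar cycloaddition of a nitrile ylide to an alkene.

The nitrile ylide `C[C:2]#[N+:8][CH2-:4]` is a chain of three atoms. C2 carries a methyl group and a triple bond to N8, N8 carries the formal positive charge and a single bond to C4, and C4 is a methylene end with the formal negative charge. The alkene `COC(OC)/[CH:3]=[CH:6]/C` has its double bond between C3 and C6. C3 carries a dimethoxymethyl group and one hydrogen, and C6 carries a methyl group and one hydrogen. Two bonds form. C2-C6 joins the methyl-bearing carbon of the ylide to the methyl-bearing carbon of the alkene, and C4-C3 joins the methylene end to the carbon with the dimethoxymethyl group. C6-C3 drops to a single bond. The product `COC(OC)[C@@H:3]1[CH2:4][N:8]=[C:2](C)[C@H:6]1C` holds a new five-membered ring with one nitrogen in it, and it bears no formal charges. In this ring N8 now bears a double bond to C2, while C3 and C6 are each bonded to two ring neighbours.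

Both barriers start from the separated molecules; B3LYP-D3(BJ)/def2-SVP is the level of geometries, harmonic frequencies and energies alike; the gases are ideal, 1 atm each, 298.15 K; in this class two molecules meet at the saddle point. A free energy of activation holds more than the electronic barrier: the changes in zero-point energy and thermal enthalpy, and the entropy change times minus the temperature. On this step a correction of +13.4 kcal/mol links the electronic barrier, 3.2 kcal/mol, to the barrier in free energy, 16.6 kcal/mol. Two molecules become one unit at the saddle point, so free motion turns into vibration: the entropy term alone comes to +12.9 kcal/mol. With 250 of the class's steps counted the median correction is +13.2 kcal/mol; four in five range from +12.6 kcal/mol to +13.9 kcal/mol; the step told here lies inside that range. The class's lesson for a further step: electronic barrier plus 13.2 kcal/mol for the barrier in free energy; a margin of 0.7 kcal/mol covered at least four in five counted steps. Checked on this step itself: 16.4 kcal/mol from the rule, 16.6 kcal/mol from the calculation, a distance of 0.2 kcal/mol, inside the margin.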